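The structures of this step, `Clc1ccccc1[C:6](=[O:2])/[CH:8]=[CH:4]\[O:9][SiH3:7]>>Clc1ccccc1/[C:6]([O:2][SiH3:7])=[CH:8]/[CH:4]=[O:9]`, carry few groups at the reacting atoms. C6 bears a phenyl ring with a chlorine on the ring carbon next to the point of attachment, and in the reactant C6 is also a carbonyl carbon, doubly bonded to O2. C8, the neighbour of C6, carries one hydrogen, and so does C4, the next carbon along the chain. O9 is bonded to C4 and carries the silyl group, whose silicon, Si7, bears three hydrogens. The double bond between C8 and C4 is drawn with C6 and O9 on the same side. The reactant `[O:2]=[C:6](/[CH:8]=[CH:4]\[O:9][SiH3:7])c1ccccc1Cl` is an aryl ketone whose carbonyl carbon is joined to a silyl enol ether unit. The product `[O:9]=[CH:4]/[CH:8]=[C:6](\[O:2][SiH3:7])c1ccccc1Cl` is an aldehyde, with C4 as its carbonyl carbon, and a silyl enol ether unit now stands at C6.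

As drawn, from left to right, this step is a 1,5-shift of a silyl group between the two oxygens of a silyl enol ether of a 1,3-dicarbonyl compound.

Between the two oxygens lies a chain of three carbons, C6, C8 and C4, so O2 and O9 are the two ends of a chain of five atoms, and Si7 is bonded to one end in the reactant and to the other end in the product. O2-Si7 forms and O9-Si7 breaks. In the same step, as drawn, C6-C8 rises to a double bond and C4-O9 rises to a double bond, while O2-C6 drops to a single bond and C8-C4 drops to a single bond. The double bonds of the reactant thus change places along the chain: the carbonyl group at C6 becomes a silyl ether oxygen on a carbon-carbon double bond, and the silyl ether oxygen at C4 becomes a carbonyl oxygen. The chlorinated phenyl ring stays on C6, and the hydrogens stay on C8 and C4. Reactant and product are neutral isomers with the same carbon skeleton, and they differ in the position of the silyl group and of the double bonds.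

At B3LYP-D3(BJ)/def2-SVP in the gas phase: electronic energies, counted from the minimum at the reactant end of the path; a bond's progress is the share made of its change in Wiberg bond order between the path's two ends. The step has a barrier of 5.7 kcal/mol and a reaction energy of +1.1 kcal/mol. At the saddle point O2-Si7 measures 1.90 Å (bond order 0.47) and O9-Si7 measures 1.90 Å (bond order 0.47). At the saddle point the two forming and breaking bonds have come 51% of their way on the mean; its class, 49 steps computed alike, has a median of 50%, with eight of ten from 49% to 50%: this step lies at the upper edge of that span, within a point of its end. Cut in two at their median reaction energy, +0.7 kcal/mol, these steps stand so: the less uphill half has its saddle points at a median of 50%, the other half at 50%: within a point of each other: in this class the two halves do not part; this step is of the more uphill half. Three classes computed alike, in the order of their median reaction energies, each with that median and with the median of how far the bonds have come at its saddle points: an addition of a singlet carbene to an alkene (cyclopropanation), 40 steps: -47.4 kcal/mol, 34%; a six-electron ring closure of a dienylketene to a cyclohexa-2,4-dienone, 176 steps: -29.4 kcal/mol, 26%; this step's class, 49 steps: +0.7 kcal/mol, 50%. On a next step of this step's class allow for one point to either side of the class's median: eight of ten or more of its steps lie within that.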